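How far along its path does the saddle point of this step lie, and where does that stand among the steps of its class?

The bonds to be made and broken stand in the reaction as drawn, `Fc1ccccc1[N:1]1[C:5](c2ccccc2)=[CH:6][C:8](=[O:9])[C:3]1=[O:2]>>Fc1ccccc1/[N:1]=[C:5](\c1ccccc1)[CH:6]=[C:8]=[O:9].[C-:3]#[O+:2]`. As drawn, from left to right, this step is a loss of carbon monoxide from a pyrrole-2,3-dione to an imidoylketene.

Two bonds break, N1-C3 and C3-C8, and no new bond forms between atoms that were unbonded in the reactant. Both breaking bonds end at C3, the carbon that bears O2.

The reactant `[O:9]=[C:8]1[CH:6]=[C:5](c2ccccc2)[N:1](c2ccccc2F)[C:3]1=[O:2]` holds a five-membered ring. Going round it, N1 is bonded to C3, C3 to C8, C8 to C6, C6 to C5, and C5 back to N1. A double bond joins C5 and C6. C3 and C8 are neighbouring carbonyl carbons: C3 carries O2 and C8 carries O9. N1 bears a phenyl ring with a fluorine atom on the ring carbon next to the point of attachment. C5 bears a plain phenyl group, and C6 bears one hydrogen.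

Two molecules stand on the product side. The first, `[O:9]=[C:8]=[CH:6]/[C:5](=[N:1]/c1ccccc1F)c1ccccc1`, is an open chain that runs from N1 through C5 and C6 to C8 and on to O9. The groups stay on the atoms that held them in the reactant: the fluorinated ring on N1, the phenyl group on C5, the hydrogen on C6. The second, `[C-:3]#[O+:2]`, is carbon monoxide, made of C3 and O2, with a formal negative charge on C3 and a formal positive charge on O2.

The remaining bonds of the ring rearrange as drawn. N1-C5 rises to a double bond, which gives the imine unit of the chain. C5-C6 drops to a single bond. C6-C8 rises to a double bond, and C6, C8 and O9 form the ketene unit at the end of the chain. C3-O2, a double bond in the reactant, is a triple bond in the carbon monoxide.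

Energies are electronic, at B3LYP-D3(BJ)/def2-SVP in the gas phase, counted from the minimum at the reactant end of the path; how far a bond has come means the share made of its change in Wiberg bond order between the path's two ends. 40.6 kcal/mol up to the saddle point, +32.1 kcal/mol from end to end of the path. The saddle point in numbers: N1-C3 2.12 Å (bond order 0.28) and C3-C8 2.24 Å (bond order 0.26). The 182 steps of its class, computed alike, have a median of 74% for how far the two breaking bonds have come at the saddle point, and eight of ten lie between 71% and 77%; here it is 73% on the mean: this step lies inside that span. Halved at the median of their reaction energies, +37.8 kcal/mol, these steps show a median of 73% at the saddle points of the less uphill half and of 75% in the other half: in this class the bonds have come less far at the saddle points of the less uphill steps; this step is of the less uphill half. Three classes computed alike, in the order of their median reaction energies, each with that median and with the median of how far the bonds have come at its saddle points: a 1,3-dipolar cycloaddition of a nitrile oxide to a thiocarbonyl group, 64 steps: -35.4 kcal/mol, 23%; a transfer of two hydrogens from an amine borane to an imine, 54 steps: -19.8 kcal/mol, 38%; this step's class, 182 steps: +37.8 kcal/mol, 74%. On a next step of this step's class allow for 3 points to either side of the class's median: eight of ten or more of its steps lie within that; less far the less uphill that next step is. With the geometries unchanged, a better level, ωB97M-V/def2-TZVP, gives this step a reaction energy of +24.0 kcal/mol. At ωB97M-V/def2-TZVP the median reaction energy for this step's class would be about +29 kcal/mol in place of +37.8 kcal/mol. At ωB97M-V/def2-TZVP the median reaction energy for the 1,3-dipolar cycloaddition of a nitrile oxide to a thiocarbonyl group would be about -45 kcal/mol in place of -35.4 kcal/mol.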